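`N#CC[N:1]=[N+:7]=[N-:4].C[C:5]#[C:9]c1ccccn1`

Take nothing here on trust, and begin with what the drawing itself allows. In the azide, N1 holds a methylene carbon, and that carbon holds a cyano group. N7 stands in the middle of the nitrogen chain with a formal plus charge, and N4 stands at its terminus with a formal minus charge and no substituent. In the alkyne, C5 carries a methyl group and C9 carries a pyridine ring, joined through the ring carbon next to the ring nitrogen. So the two alkyne carbons differ, and the drawing states which end meets which: `N#CC[N:1]=[N+:7]=[N-:4].C[C:5]#[C:9]c1ccccn1>>C[c:5]1[n:1](CC#N)[n:7][n:4][c:9]1-c1ccccn1`

The step drawn here, read from left to right, is a 1,3-dipolar cycloaddition of an azide to an alkyne.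

Now read the right-hand side atom by atom. The product holds a five-membered ring of three nitrogens and two carbons. Two bonds form in this step, N1-C5 and N4-C9. The cyanomethyl group stays on N1, which now stands next to C5 with its methyl group. The pyridine ring stays on C9, which now stands next to N4. C5-C9, drawn triple on the left, belongs to the ring on the right, and so does N7-N4.

What does the drawing leave open? Where the transition state lies, how high it stands, and how far the forming bonds have come there. Two conventions come ahead of any number. Unless something else is named, an energy here is an electronic energy at B3LYP-D3(BJ)/def2-SVP in the gas phase and a barrier is counted from the complex of the two partners. By bond order is meant the Wiberg bond order in the IAO basis, by charge the IAO charge.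

Where do N1, C5, N4 and C9 stand on the climb? At 26% of the stretch of the path in which the bonds change, the electronic energy at B3LYP-D3(BJ)/def2-SVP in the gas phase is 21.0 kcal/mol above the complex of the two partners, with N1-C5 at 2.28 Å (bond order 0.22), N4-C9 at 2.23 Å (0.26).

Where exactly does the transition state lie? 27% of the stretch of the path in which the bonds change lies before the transition state.

How high is it? The calculation gives a 21.1 kcal/mol barrier above the complex of the two partners, in electronic energy at B3LYP-D3(BJ)/def2-SVP in the gas phase. Beside it stands a 24.8 kcal/mol barrier above the complex of the two partners, in electronic energy at ωB97M-V/def2-TZVP//B3LYP-D3(BJ)/def2-SVP in the gas phase.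

Is this transition state early or late? Early or late is judged here by the bond orders: on average the two forming bonds have come 20% of their way at the transition state (early under 40%, late over 60%), which makes it early; the place on the way, in per cent of the stretch, is a second measure. The path runs in one stage.

And past the top, what do N1-C5 and N4-C9 show? At 77% of the stretch of the path in which the bonds change, the electronic energy at B3LYP-D3(BJ)/def2-SVP in the gas phase is 18.8 kcal/mol below the complex of the two partners, with N1-C5 at 1.73 Å (bond order 0.88), N4-C9 at 1.60 Å (0.99). At 77% of that stretch the path is not yet at its end: the energy there lies 53.5 kcal/mol above the minimum at the product end of the path. The path as a whole carries a reaction energy of -72.3 kcal/mol between the minima at the two ends of the path, in electronic energy at B3LYP-D3(BJ)/def2-SVP in the gas phase.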